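`C[c:2]1nc[cH:7][n:3][n:6]1.[CH:4]#[CH:8]`

A methyl group and the one unlabelled ring nitrogen sit on C2 of the triazine `C[c:2]1nc[cH:7][n:3][n:6]1`, while C7, three ring bonds away from C2 along either path, bears a hydrogen. In acetylene, `[CH:4]#[CH:8]`, C4 and C8 each bear one hydrogen. The reaction as drawn is `C[c:2]1nc[cH:7][n:3][n:6]1.[CH:4]#[CH:8]>>C[c:2]1nc[cH:7][cH:8][cH:4]1.[N:3]#[N:6]`. As drawn, from left to right, this step is a Diels-Alder reaction of a triazine or pyridazine with an alkyne in which dinitrogen leaves in the same kinetic step. From the saddle point the path followed at this level leads down to the aromatic ring and dinitrogen and passes the bicyclic adduct's geometry without stopping at a minimum. On the reactant side, the ring of the triazine holds N3 and N6 as neighbours, and acetylene holds the triple bond C4-C8. On the product side stand the methylpyridine `C[c:2]1[cH:4][cH:8][cH:7]cn1` and dinitrogen `[N:3]#[N:6]`. Two bonds are new, C2-C4 and C7-C8, and each joins a carbon of the triazine to a carbon of acetylene. Two bonds are gone, C2-N6 and N3-C7. N3 and N6 make up dinitrogen, with N6-N3 as its triple bond. In the six-membered ring of the methylpyridine, C4 and C8 occupy the positions that N6 and N3 held in the triazine. Geometries, harmonic frequencies and energies are all computed at B3LYP-D3(BJ)/def2-SVP in the gas phase; the two reaction energies told here are taken between the separate, relaxed molecules of the two sides, as the product side's energy less the reactant side's; throughout this class two molecules become two others. A correction of +1.8 kcal/mol leads from this step's reaction energy of -100.0 kcal/mol in electronic energy to -98.2 kcal/mol with zero-point energy. The correction is a change in zero-point energy, the energy that every vibration keeps even at absolute zero: the product side's less the reactant side's. Class aside, over 2,071 computed steps in which two molecules become two others, none larger than 23 non-hydrogen atoms, the corrections have their median at +1.2 kcal/mol; -0.2 kcal/mol to +1.8 kcal/mol holds four in five; for a step whose class is not counted, that gives: electronic reaction energy plus 1.2 kcal/mol, margin 1.4 kcal/mol. A step run backwards has the opposite correction, though, so that estimate holds only for steps like those counted. +1.0 kcal/mol is the median correction of 156 counted steps of this one class; four in five of them lie from +0.6 kcal/mol to +1.4 kcal/mol; this step lies over that range. With the class known, add 1.0 kcal/mol to a further step's electronic reaction energy to get the one with zero-point energy, with a margin of 0.4 kcal/mol (how far that range reaches from its median); a margin here is on the correction alone, not on the reaction energy's own accuracy. For this step the count of molecules alone leads to -98.8 kcal/mol, the calculation to -98.2 kcal/mol: a gap of 0.6 kcal/mol, inside the count's margin of 1.4 kcal/mol. The class's rule on this step: -100.0 kcal/mol plus 1.0 kcal/mol gives -99.0 kcal/mol, 0.8 kcal/mol from the computed -98.2 kcal/mol, outside the class's margin of 0.4 kcal/mol; of the two the rule by the count of molecules lands nearer.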